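Look at the board with me, and take the step as drawn: `CO/[CH:1]=[CH:7]\[CH:2]=[CH2:5].FC(F)[CH:6]=[O:8]>>CO[C@@H:1]1[CH:7]=[CH:2][CH2:5][C@H:6](C(F)F)[O:8]1`. The forecaster's first thought on seeing these structures was that an electron-rich diene should meet an electron-poor aldehyde. As drawn, from left to right, this step is a hetero-Diels-Alder reaction of a diene with a heterodienophile. Partner A is `[CH2:5]=[CH:2]/[CH:7]=[CH:1]\OC`, which bears C1, C2, C5 and C7, and partner B is `[O:8]=[CH:6]C(F)F`, which bears C6 and O8.

Now read the drawing with care, because you can get a good deal from it for free. A methoxy group sits on C1 at one end of the diene, and C5 is the methylene end at the other. C6 is the carbonyl carbon, it carries the difluoromethyl group, and O8 is its oxygen. Two bonds form, C5-C6 and C1-O8, and a six-membered ring closes. C1-C7 drops to a single bond, C5-C2 drops to a single bond, C6-O8 drops to a single bond, and C2-C7 rises to a double bond.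

Which end of the diene goes to which end of the aldehyde? The forecaster reasoned that the methoxy group would raise the electron density at C5. It expected C5 to be the nucleophilic end and to attack the electrophilic carbon C6. It expected O8 to close onto C1 as the most cationic position of the diene once C5 had donated.

What should the transition state look like, then? The forecaster pictured C5-C6 well on its way and C1-O8 still long and only beginning to form. It expected C1-O8 to be the longer distance of the two, and it argued that this would reflect charge transfer. The forecaster reasoned that the diene should be only partly distorted toward the product. Together with the state of the two bonds, that should make the transition state early rather than central.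

And how high should the climb be? The forecaster thought that the difluoromethyl group would lower the acceptor orbital of the carbonyl and help the reaction. It reasoned that aldehydes should still react less readily than activated alkenes. It expected a loss of entropy to add to the free energy barrier as well.

Now you open the calculation. What follows is free energy (harmonic, 1 atm) at ωB97M-V/def2-TZVP on geometries from B3LYP-D3(BJ)/def2-SVP in the gas phase, with each barrier counted from the separated molecules, wherever nothing else is named. How high is the climb? In the calculation, the barrier in free energy (harmonic, 1 atm) above the separated molecules in the gas phase, always with the saddle point and the minima on both sides as optimised at B3LYP-D3(BJ)/def2-SVP, comes to 26.1 kcal/mol at B3LYP-D3(BJ)/def2-SVP, 32.1 kcal/mol at M06-2X/def2-TZVP, 32.0 kcal/mol at ωB97X-D/6-311+G(d,p), 34.1 kcal/mol at ωB97X-D/def2-TZVP and 32.3 kcal/mol at ωB97M-V/def2-TZVP. The blind forecast of 22.0 kcal/mol for the barrier in free energy (harmonic, 1 atm) above the separated molecules at ωB97M-V/def2-TZVP//B3LYP-D3(BJ)/def2-SVP in the gas phase lies 10.3 kcal/mol under the calculated value. Does a surrounding medium matter here? Going from the gas phase to the SMD (solvation model based on density) continuum model of acetonitrile at B3LYP-D3(BJ)/def2-SVP, in electronic energy, moves the barrier, counted from the separated molecules, by 0.2 kcal/mol: the two values count as about the same. For the step as a whole, the calculation has a reaction energy that comes to -18.3 kcal/mol between the separate, relaxed molecules of the two sides, in free energy (harmonic, 1 atm) at ωB97M-V/def2-TZVP//B3LYP-D3(BJ)/def2-SVP in the gas phase.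

Back to the geometry, then. At the saddle point the reacting atoms form a ring of six atoms, and the path is exo. Start with the bond between the methylene end and the carbonyl carbon. The optimised structure has a C5-C6 distance of 2.04 Å at the transition state. The forecast of 2.10 Å for C5-C6 is 0.06 Å longer than the calculated value and counts as a hit. What about the oxygen end? The same structure shows a C1-O8 distance of 2.15 Å. The forecast of 2.50 Å for C1-O8 is 0.35 Å longer than the calculated value. For scale, the path ends with a C5-C6 distance of 1.53 Å at the product end of the path and a C1-O8 distance of 1.41 Å.

What of the frontier orbitals of the two partners? The gap from the HOMO of partner B to the LUMO of partner A at B3LYP-D3(BJ)/def2-SVP, 7.3 eV, is larger than the gap from the HOMO of partner A to the LUMO of partner B at B3LYP-D3(BJ)/def2-SVP, 3.7 eV.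

Next come the bonds themselves. The charges are IAO charges and the bond orders are of Wiberg's kind, in the IAO basis, at B3LYP-D3(BJ)/def2-SVP. For the two new bonds you read a C5-C6 bond order of 0.48 at the transition state and a C1-O8 bond order of 0.25. Along the chain of the diene you find a C2-C7 bond order of 1.46, a C5-C2 bond order of 1.38 and a C7-C1 bond order of 1.37. The carbonyl bond stands at a C6-O8 bond order of 1.45. Put as progress, C5-C6 has made 47% of its change in bond order, and C1-O8 has made 26% of its change in bond order. The two forming bonds have made 37% of their change in bond order on average, with a synchronicity of 0.71 at the transition state. Along the path the bonds change in one stage. Where on the path, then, does this saddle point stand? The blind forecast that the transition state would be early holds: this is an early transition state.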